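On seeing `[CH2:10]=[CH:3][CH2:7][O:4][c:6]1[cH:9][cH:2][cH:8]c(-c2ccc(F)cc2)c1` and `[CH2:7]=[CH:3][CH2:10][C@@H:9]1[CH:2]=[CH:8]C(c2ccc(F)cc2)=C[C:6]1=[O:4]` side by side, the forecaster thought of a sigmatropic shift of the allyl group from oxygen to the ring. The drawn structures say as much. O4 carries the allyl chain through C7, and C9 is a ring carbon next to C6, the carbon that bears O4. In the product O4-C7 is lost and C9-C10 is a new bond, so the allyl group is attached to the ring by its other end. C6-O4 and C3-C7 rise to double bonds, C3-C10 drops to a single bond, and C9 becomes a tetrahedral carbon with four different neighbours. The labelled reaction is `Fc1ccc(-c2c[c:6]([O:4][CH2:7][CH:3]=[CH2:10])[cH:9][cH:2][cH:8]2)cc1>>Fc1ccc(C2=C[C:6](=[O:4])[C@H:9]([CH2:10][CH:3]=[CH2:7])[CH:2]=[CH:8]2)cc1`.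

The forecaster reasoned that the process would be pericyclic and would build up no strong separation of charge. It reasoned that substituents should therefore count for little. The fluorophenyl group was thought to conjugate only weakly with the developing dienone, and the fluorine was thought to be too remote to have an effect. In the forecaster's view the cost would come chiefly from the ring giving up its cyclic delocalisation as bonding develops at C9. The forecaster argued that the new carbonyl group and the new carbon-carbon bond would repay part of that cost. From this it expected a barrier above that of an aliphatic allyl vinyl ether rearrangement.

On geometry, the forecaster reasoned that bond making at C9 should be fairly advanced at the saddle point, since the ring has to be disturbed while the new bond forms. The forecaster pictured the carbon-oxygen bond as the weaker and more polarisable of the two, and it expected that bond to be stretched as well. The forecaster judged the two partial bonds to be of similar degree, so it expected a central transition state.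

Now the calculation. The optimised saddle point is a chair in which six of the labelled atoms form a ring, while C2-C8 lies outside that ring. Within the ring the new contact appears as C9-C10 measuring 2.20 Å at the transition state. The forecast of 2.20 Å for C9-C10 is exactly the calculated value and counts as a hit. For reference, the finished bond is found as C9-C10 measuring 1.56 Å at the product end of the path. The ether bond starts as O4-C7 measuring 1.42 Å at the reactant end of the path, and the saddle point has O4-C7 measuring 2.12 Å at the transition state. On this second distance, the forecast of 2.02 Å for O4-C7 is 0.10 Å shorter than the calculated value and counts as a hit.

How far have the two bonds come in electronic terms? A convention is needed here: by bond order is meant the Wiberg bond order in the IAO basis, by charge the IAO charge, at B3LYP-D3(BJ)/def2-SVP. The saddle point shows a bond order of 0.38 for C9-C10 at the transition state and a bond order of 0.30 for O4-C7. Expressed as progress, C9-C10 has covered 40% of the way to its product bond order, whereas O4-C7 has covered 69% of the way to its product bond order. By this measure the two partial bonds are less similar in degree than the forecaster expected, though their bond orders themselves are close. The calculation also states that at the transition state, C9-C10 is less advanced than O4-C7. The bonds that only change their order stand in between their drawn values, with a bond order of 1.44 for C6-O4 at the transition state and a bond order of 1.17 for C9-C6; outside the ring there is a bond order of 1.60 for C2-C8. Averaged over the pair, the two forming and breaking bonds have made 54% of their change in bond order on average. As for where the saddle point lies on the path, the blind forecast that the transition state would be central holds: the transition state is central.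

The oxygen charge can be followed along the same stretch: the computed values are -0.33 e on O4 at the reactant end of the path and -0.45 e on O4 at the transition state.

What remains is the energy, and its convention comes with it: unless something else is named, an energy here is an electronic energy at ωB97X-D/def2-TZVP on geometries from B3LYP-D3(BJ)/def2-SVP in the gas phase, and a barrier is counted from the reactant at its lowest located minimum. The product side is reached with a reaction energy of 8.4 kcal/mol in electronic energy between the separate, relaxed molecules of the two sides at ωB97X-D/def2-TZVP//B3LYP-D3(BJ)/def2-SVP in the gas phase. A continuum medium has an effect of its own on the climb: going from the gas phase to the SMD (solvation model based on density) continuum model of acetonitrile at B3LYP-D3(BJ)/def2-SVP, in electronic energy, lowers the barrier, counted from the reactant at its lowest located minimum, by 1.2 kcal/mol. The geometry level itself yields a barrier of 34.5 kcal/mol in electronic energy above the reactant at its lowest located minimum at B3LYP-D3(BJ)/def2-SVP in the gas phase. With the reference functional the saddle point stands at a barrier of 40.4 kcal/mol in electronic energy above the reactant at its lowest located minimum at ωB97X-D/def2-TZVP//B3LYP-D3(BJ)/def2-SVP in the gas phase. The blind forecast of 32.0 kcal/mol for the barrier in electronic energy above the reactant at its lowest located minimum at ωB97X-D/def2-TZVP//B3LYP-D3(BJ)/def2-SVP in the gas phase lies 8.4 kcal/mol under the calculated value.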